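`C[C:7]#[N+:5][CH2-:4].COc1ccccc1[C:9]#[C:3]C`

Two carbon-carbon bonds have to be made, C7-C9 and C4-C3, in the reaction `C[C:7]#[N+:5][CH2-:4].COc1ccccc1[C:9]#[C:3]C>>COc1ccccc1[C:9]1=[C:3](C)[CH2:4][N:5]=[C:7]1C`. No bond between two atoms has to be broken outright. The step drawn here, read from left to right, is a 1,3-dipolar cycloaddition of a nitrile ylide to an alkyne. The nitrile ylide `[CH2-:4][N+:5]#[C:7]C` offers a chain of three atoms, C4, N5 and C7. As drawn, C4 is a methylene carbon with the formal negative charge, and N5 bears the formal positive charge and is joined to C7 by a triple bond. C7 carries a methyl group. The alkyne `C[C:3]#[C:9]c1ccccc1OC` has its triple bond between C9 and C3. C3 carries a methyl group, and C9 carries a benzene ring with a methoxy group at the ortho position. The pairing of the ends is therefore specific: the methylene end of the chain meets the methyl-bearing alkyne carbon, and the methyl-bearing end of the chain meets the aryl-bearing alkyne carbon. In the product `COc1ccccc1[C:9]1=[C:3](C)[CH2:4][N:5]=[C:7]1C`, the atoms C9, C3, C4, N5 and C7 make up a five-membered ring with one nitrogen. C9-C3 is a double bond in that ring, and the link between N5 and C7 is a double bond as well. C4 is now a ring methylene between N5 and C3, and the product carries no formal charges. Every structure stays as optimised in the gas phase; a solvent model changes the energy alone; the zero of every barrier is the separated molecules; barriers are told in electronic energy, at B3LYP-D3(BJ)/def2-SVP. This step has a barrier of 5.9 kcal/mol in the gas phase and one of 7.7 kcal/mol in a conductor-like polarizable continuum model of acetonitrile; that makes a shift of +1.8 kcal/mol. Looking at all 305 counted steps of this class, the median shift of the barrier is +1.8 kcal/mol; eight of ten lie between +1.1 kcal/mol and +2.6 kcal/mol; this step belongs to those counted and lies within that span. Turning to a further step of this class, the barrier in the gas phase plus 1.8 kcal/mol serves as the estimate of the one in the conductor-like model of acetonitrile, in most cases within 0.8 kcal/mol (so far does the span reach from its median); no error of a continuum model is in that margin, only the spread of the shift. Put to this step, the rule gives 5.9 kcal/mol plus 1.8 kcal/mol, or 7.7 kcal/mol: to the tenth the barrier computed in the conductor-like model of acetonitrile; the barrier in the gas phase, left as it is, lies 1.8 kcal/mol from the value computed in the conductor-like model of acetonitrile.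

How often such an estimate holds was counted on some computed cases of the class; for further cases it may hold less often.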